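One starting structure, two ways out. I take `COc1ccc(C2=CC(=O)[C@H]2C#N)cc1`: a four-membered ring carrying a ketone, a cyano group and an aryl ring with a methoxy group. Now the labels, from `COc1ccc([C:8]2=[CH:9][C:5](=O)[C@H:7]2C#N)cc1`. C5 is the carbonyl carbon. C7 is the stereocentre, and it bears the cyano group and one hydrogen. C8 bears the aryl ring. C9 bears one hydrogen. C8 and C9 share the double bond of the ring. The ring runs from C5 to C7, on to C8, on to C9 and back to C5.

Which bonds change? I write the whole step out: `COc1ccc([C:8]2=[CH:9][C:5](=O)[C@H:7]2C#N)cc1>>COc1ccc(/[C:8]([CH:9]=[C:5]=O)=[CH:7]\C#N)cc1`. C5-C7 breaks. C5-C9 rises to a double bond. C8-C7 rises to a double bond. C9-C8 drops to a single bond. No hydrogen moves: C7 and C9 each keep theirs. The oxygen stays on C5, the cyano group stays on C7 and the aryl ring stays on C8. The ring is gone. C5 ends as the middle carbon of a ketene, with C9 on one side and the oxygen on the other. C7 and C8 now make up an alkene that carries the cyano group.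

Here is the fork. I lay the two paths side by side, and their lists of changing bonds are identical. What differs is the name of that alkene. One path ends in the Z-alkene `COc1ccc(/C(C=C=O)=C\C#N)cc1`. The other ends in the E-alkene `COc1ccc(/C(C=C=O)=C/C#N)cc1`. The atoms and their connections are the same in both.

That leaves open questions. How high is the barrier on each path? Which alkene lies deeper relative to the ring?

Energies next. The level is ωB97M-V/def2-TZVP//B3LYP-D3(BJ)/def2-SVP in the gas phase and the energies are given in electronic energy, unless something else is named; a barrier is counted from the minimum at the reactant end of the path. Both paths begin at the same ring, and each passes one transition state on its way to its alkene. I set the two heights beside each other: from the Z-alkene path to the E-alkene path the barrier in electronic energy above the minimum at the reactant end of the path at ωB97M-V/def2-TZVP//B3LYP-D3(BJ)/def2-SVP in the gas phase goes up by 2.6 kcal/mol, from 21.2 kcal/mol to 23.8 kcal/mol. The Z-alkene path is favoured over the E-alkene path, of the paths computed.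

What sets the two transition states apart? I go to the breaking bond and the two carbons at its ends. By bond order is meant the Wiberg bond order in the IAO basis, by charge the IAO charge, at B3LYP-D3(BJ)/def2-SVP. How far has C5-C7 gone on each path, and what charges do C5 and C7 carry there? The two paths are about the same in the share of its change in bond order that C5-C7 has made, the charge on C5 and the charge on C7, all at the transition state.

Next, the two alkenes at the ends of the paths. The reaction energy in electronic energy between the minima at the two ends of the path at ωB97M-V/def2-TZVP//B3LYP-D3(BJ)/def2-SVP in the gas phase on the Z-alkene path, -0.7 kcal/mol, is higher than that on the E-alkene path, -1.8 kcal/mol.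

Last, I read the two barriers once again with the method that built the geometries. I write down a 17.5 kcal/mol barrier in electronic energy above the minimum at the reactant end of the path at B3LYP-D3(BJ)/def2-SVP in the gas phase on the Z-alkene path. Beside it stands a 21.0 kcal/mol barrier in electronic energy above the minimum at the reactant end of the path at B3LYP-D3(BJ)/def2-SVP in the gas phase on the E-alkene path.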